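`C[N+:6](=[CH2:4])[N-:3]C(=O)C(F)(F)F.Brc1ccc([C:5]#[CH:1])cc1>>C[N:6]1[CH2:4][C:5](c2ccc(Br)cc2)=[CH:1][N:3]1C(=O)C(F)(F)F`

`COC(=O)[N-:3][N+:6](C)=[CH2:4].Brc1ccc([C:5]#[CH:1])cc1>>COC(=O)[N:3]1[N:6](C)[CH2:4][C:5](c2ccc(Br)cc2)=[CH:1]1`

One class holds both reactions shown: taken from left to right as drawn, either one is a 1,3-dipolar cycloaddition of an azomethine imine to an alkyne.

The trifluoromethyl member and the methoxy member both start from the same alkyne, with a bromophenyl group on C5 and a hydrogen on the terminal carbon C1. Beside it, on the left-hand side of each reaction, stands an azomethine imine. Its methylene carbon C4 is doubly bonded to N6, which carries a methyl group and a formal positive charge. N6 is joined to N3, which carries a formal negative charge and a carbonyl group.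

On the right-hand side of each reaction there is one neutral molecule, built around a five-membered ring of N3, N6, C4, C5 and C1. In both members two bonds are new on this side: C4-C5 and N3-C1. C4-N6 drops to a single bond. C5-C1, a triple bond on the left-hand side, is a double bond on the right-hand side. The formal charges on N3 and N6 are gone.

The one changed group hangs on the carbonyl carbon attached to N3: the trifluoromethyl member has a trifluoromethyl group there, and the methoxy member has a methoxy group. On both sides of each reaction the carbonyl carbon stands between this group and N3, so the group sits one atom away from N3, on no atom whose bonds change.

Right-hand side less left-hand side, taken between the separate, relaxed molecules of the two sides: that is either member's reaction energy; which member has the lower, that is the more negative, reaction energy is said only for differences above 1.0 kcal/mol; only the level changes; the reaction energies stay electronic and in the gas phase; the four numbers rest on the structures optimised at B3LYP-D3(BJ)/def2-SVP.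

At B3LYP/def2-SVP the reaction energy of the trifluoromethyl member is -53.5 kcal/mol and that of the methoxy member -62.4 kcal/mol; the difference comes to 8.9 kcal/mol, and the lower value belongs to the methoxy member.

The reaction energies at B3LYP-D3(BJ)/def2-SVP are -61.7 kcal/mol (the trifluoromethyl member) and -69.9 kcal/mol (the methoxy member), so that the methoxy member lies 8.2 kcal/mol lower.

The difference, the methoxy member's reaction energy less the trifluoromethyl member's, is what a formal exchange would cost or give: the methoxy member's reaction forwards together with the trifluoromethyl member's backwards.

As the level changes, the trifluoromethyl member's reaction energy shifts by -8.2 kcal/mol, the methoxy member's by -7.5 kcal/mol; the difference between the two changes by 0.7 kcal/mol, from -8.9 kcal/mol to -8.2 kcal/mol.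

Within the class (263 counted pairs from 257 reactions), 0.6 kcal/mol is the median size of a difference's change, 7.6 kcal/mol that of a reaction energy's shift; in eight pairs out of ten the change is 0.9 kcal/mol or less; for the 214 pairs that can be ranked at B3LYP/def2-SVP, the ranking at B3LYP-D3(BJ)/def2-SVP is the same in 193, reversed in none and too close to call in 21; the pairs counted for the class include this pair.

If a pair is a new one of this class, the difference at B3LYP/def2-SVP is kept as the estimate at B3LYP-D3(BJ)/def2-SVP, with 0.9 kcal/mol either way covering eight cases out of ten; of the 214 ranked pairs the ranking survives in 193; a difference changes by 0.6 kcal/mol in the median, a reaction energy on its own shifts by 7.6 kcal/mol: at least twice as much; the 0.9 kcal/mol reflects how the differences scatter, not how accurate either level is.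

Carried over unchanged, this pair's difference would be off by 0.7 kcal/mol, within the 0.9 kcal/mol allowed; the ranking is the same both times: the methoxy member lies lower at B3LYP/def2-SVP and at B3LYP-D3(BJ)/def2-SVP.

How often such an estimate holds was counted on some computed cases of the class; for further cases it may hold less often.

The reaction energies are better taken from ωB97M-V/def2-TZVP, which on the same geometries gives -58.5 kcal/mol for the trifluoromethyl member and -67.6 kcal/mol for the methoxy member.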